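The bonds to be made in `CC(=O)c1ccc([C:4](=[O:2])[CH:8]=[C:1]=[O:9])cc1.C[C:3]#[CH:10]>>CC(=O)c1ccc(-[c:4]2[o:2][c:3](C)[cH:10][c:1](=[O:9])[cH:8]2)cc1` are O2-C3 and C1-C10, and no bond breaks outright.

The step drawn here, read from left to right, is a [4+2] cycloaddition of an alpha-oxoketene with an alkyne to a 4H-pyran-4-one.

Start at the alpha-oxoketene `CC(=O)c1ccc([C:4](=[O:2])[CH:8]=[C:1]=[O:9])cc1`. Its reacting chain runs O2, C4, C8, C1, O9. O2 is the oxygen of a ketone carbonyl at C4, and C4 is bonded to O2, to C8 and to a phenyl ring. That ring carries an acetyl group para to C4. The acetyl group stands outside the list of bonds that change, and it is drawn the same on both sides of the arrow. C8 bears one hydrogen and links the ketone carbon C4 to the ketene carbon C1. C1 is doubly bonded to C8 and to O9, and it bears neither a hydrogen nor any other group.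

The alkyne `[CH:10]#[C:3]C` brings C3 and C10, joined by a triple bond. C3 bears a methyl group and C10 bears a hydrogen, so the two ends of the alkyne differ. O2 goes to the methyl-bearing carbon C3, and C1 goes to the hydrogen-bearing carbon C10.

Now the product `CC(=O)c1ccc(-[c:4]2[cH:8][c:1](=[O:9])[cH:10][c:3](C)[o:2]2)cc1`. It has a six-membered ring of one oxygen and five carbons. Read round the ring, the atoms go O2, C3, C10, C1, C8, C4 and back to O2. C3 keeps the methyl group, C4 keeps the phenyl ring with its acetyl group, and C1 keeps O9 as the ring's carbonyl oxygen. C10 and C8 bear one hydrogen each.

The remaining bonds shift as the two sides are drawn. O2-C4 drops to a single bond, and so does C8-C1. C4-C8 rises to a double bond. C3-C10 drops from a triple to a double bond. All of this belongs to the same step, with O2-C3 and C1-C10 as the new bonds.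

How far have O2-C3 and C1-C10 each come at the saddle point of this step?

Energies are electronic, at B3LYP-D3(BJ)/def2-SVP in the gas phase, counted from the complex of the two partners; how far a bond has come means the share made of its change in Wiberg bond order between the path's two ends. 17.5 kcal/mol is the barrier, -58.3 kcal/mol the reaction energy. The saddle point has O2-C3 at 2.35 Å (bond order 0.11) and C1-C10 at 1.98 Å (bond order 0.40). On the mean the two forming bonds have come 24% of their way at the saddle point; the 102 steps of its class computed alike show a median of 24%, eight of ten between 15% and 27%: this step lies inside that span. Halved at the median of their reaction energies, -58.8 kcal/mol, these steps show a median of 21% at the saddle points of the more downhill half and of 26% in the other half: in this class the bonds have come less far at the saddle points of the more downhill steps; this step is of the less downhill half. Taken class by class, 116 classes computed alike: the classes' saddle points lie at a median of 27% in the third with the most downhill median reaction energies (-107.7 kcal/mol to -31.9 kcal/mol), 40% in the middle third, 51% in the third at the uphill end (-6.0 kcal/mol to +37.8 kcal/mol); this step's class, at -58.8 kcal/mol, belongs to the first third; for related steps textbooks know this direction, the more downhill the earlier the saddle point, as the Hammond postulate. In 0 of every 100 steps of this step's class the bond that stands in O2-C3's place is further along at the saddle point than the one in C1-C10's, in 81 the other way round; in 19 the two are level or no call can be made; in this step C1-C10 is the further along. Within 9 points of the median of this step's class: there lie eight of ten or more of its steps, and so much a next step of the class has to allow for; less far the more downhill that next step is.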